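On seeing `NCC=C=O` and `N/C=C/C=O` side by side, the forecaster thought of a hydrogen that walks across three carbons. In the labelled reaction, `N[CH2:9][CH:6]=[C:4]=O>>N/[CH:9]=[CH:6]/[CH:4]=O`, H9 sits on C9, the carbon that also carries the amino group. It ends on C4, the carbon that is double-bonded to oxygen. C6 lies between the two. The C9-H9 bond breaks and the C4-H9 bond forms. As drawn, C9-C6 rises to a double bond and C6-C4 drops to a single bond.

What would the saddle point look like? H9, C9, C6 and C4 are the reacting atoms, and H9 has to reach from one end carbon to the other. The forecaster pictured a tight ring with the hydrogen bridging the two end carbons. It reasoned that such a ring would force the two distances to hydrogen to be close to one another. The forecaster thought that a strongly downhill reaction should push the saddle point toward the reactant side, but it concluded that the ring would keep it near the middle. The committed guess for the position was therefore expected to be central, with the breaking bond guessed somewhat shorter than the forming one.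

How high should the climb be? The forecaster reasoned that a shift of this kind across plain carbons would cost a great deal. It thought that the amino group would help C9 to let its hydrogen go with hydride-like character. It also thought that C4 would be the site most ready to take that hydrogen up. The forecaster concluded that the cost would come down from that of the plain case, yet that the ring and the loss of the cumulated double bonds would keep it high.

Now the geometry of the calculation. In the optimised saddle point the reacting atoms form a ring of four atoms, and along the path the bonds change in one stage. The forming bond comes out with a C4-H9 distance of 1.43 Å at the transition state, on the way to a C4-H9 distance of 1.13 Å at the product end of the path. On this distance, the blind forecast of 1.50 Å for C4-H9 at the transition state is 0.07 Å longer than the calculated value and counts as a hit.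

The breaking bond is next. It starts from a C9-H9 distance of 1.11 Å at the reactant end of the path and the saddle point shows a C9-H9 distance of 1.57 Å at the transition state. The forecast of 1.36 Å for C9-H9 is 0.21 Å shorter than the calculated value. The guess that the breaking bond would be shorter than the forming one at the saddle point does not hold.

How far have the bonds come at that point? A word on the measures is needed here: the bond orders are of Wiberg's kind, in the IAO basis and the charges are IAO charges, at B3LYP-D3(BJ)/def2-SVP. By these measures the hydrogen is held by C4-H9 with a bond order of 0.45 at the transition state and C9-H9 with a bond order of 0.37. In the carbon chain the structure has C9-C6 with a bond order of 1.10 and C6-C4 with a bond order of 1.51. Counted as progress, on average the two forming and breaking bonds stand at 55% of their change in bond order. As to where the saddle point lies along the path, the blind forecast that the transition state would be central holds: this is a central transition state.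

What remains is the energy. For everything that comes now, energies are given in electronic energy at ωB97M-V/def2-TZVP//B3LYP-D3(BJ)/def2-SVP in the gas phase, unless something else is named, and a barrier is counted from the minimum at the reactant end of the path. The two ends of the path are linked by a reaction energy in electronic energy between the minima at the two ends of the path at ωB97M-V/def2-TZVP//B3LYP-D3(BJ)/def2-SVP in the gas phase that comes to -11.6 kcal/mol. The climb depends on the functional that is asked. One answer is a 43.7 kcal/mol barrier in electronic energy above the minimum at the reactant end of the path at B3LYP-D3(BJ)/def2-SVP in the gas phase. Another is a 50.9 kcal/mol barrier in electronic energy above the minimum at the reactant end of the path at M06-2X/def2-TZVP//B3LYP-D3(BJ)/def2-SVP in the gas phase. The third method yields a 49.9 kcal/mol barrier in electronic energy above the minimum at the reactant end of the path at ωB97M-V/def2-TZVP//B3LYP-D3(BJ)/def2-SVP in the gas phase. For this last number, the blind forecast of 54.0 kcal/mol for the barrier in electronic energy above the minimum at the reactant end of the path at ωB97M-V/def2-TZVP//B3LYP-D3(BJ)/def2-SVP in the gas phase lies 4.1 kcal/mol over the calculated value.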